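Look with me at this step: `C[C:9](C)(/[CH:7]=[CH:4]/c1ccc(C#N)cc1)[S:8][C:1]#[N:3]>>C[C:9](C)=[CH:7][C@H:4](c1ccc(C#N)cc1)[N:3]=[C:1]=[S:8]`. The forecaster pictured one cyclic motion of six atoms. It reasoned that the thiocyanate fragment and the allyl fragment would swap their points of attachment in that motion.

As drawn, from left to right, this step is a [3,3]-sigmatropic rearrangement of an allylic cyanate or thiocyanate to an isocyanate or isothiocyanate.

Now read the structures with me. C9 carries two methyl groups, C7 and S8, so it is a quaternary carbon. S8 is joined to C1, and C1 is joined to N3 by a triple bond. C4 is doubly bonded to C7 and carries the ring with its para cyano group. In the product, N3 sits on C4, C1 is doubly bonded to both N3 and S8, and the double bond of the chain joins C9 and C7. Which bonds must change, then? N3-C4 forms and S8-C9 breaks.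

What did the forecaster make of all that? It reasoned that the quaternary C9 would give up S8 readily. It expected any positive or radical character at the benzylic C4 to spread into the ring, with the para cyano group tempering that help. The forecaster thought of sulfur as a soft leaving end and of N3 as a ready acceptor. The forecaster judged that the cyclic array would be polarized toward bond breaking outrunning bond making. So S8-C9 should be considerably stretched at the transition state, and N3-C4 should still be long. The forecaster concluded that the transition state would be central, neither markedly early nor late. It reasoned that help from the tertiary carbon, the benzylic carbon and the heteroatoms would ease the barrier.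

You now have the whole forecast in hand, so let us open the calculation, one item at a time. How stretched is the breaking bond? The optimised reactant has S8-C9 measuring 1.92 Å at the reactant end of the path, and the saddle point has S8-C9 measuring 2.98 Å at the transition state. The forecast of 2.65 Å for S8-C9 turned out 0.33 Å too short.

And the forming bond? Here the optimised saddle point has N3-C4 measuring 2.17 Å. The forecast of 2.35 Å for N3-C4 turned out 0.18 Å too long. The new bond settles with N3-C4 measuring 1.45 Å at the product end of the path.

Now a second measure: by bond order is meant the Wiberg bond order in the IAO basis, by charge the IAO charge, at B3LYP-D3(BJ)/def2-SVP. The forming and the breaking bond show an N3-C4 bond order of 0.28 at the transition state and an S8-C9 bond order of 0.14. Next come a C1-S8 bond order of 1.56 and a C9-C7 bond order of 1.56. Then come an N3-C1 bond order of 2.36 and a C7-C4 bond order of 1.32.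

How far has each bond come? N3-C4 has made 29% of its change in bond order, and S8-C9 has made 85% of its change in bond order. On average the two forming and breaking bonds stand at 57% of their change in bond order. The blind forecast that the transition state would be central holds: the saddle point is central.

That leaves the energy, and you need its terms straight: energies are given in electronic energy at ωB97M-V/def2-TZVP//B3LYP-D3(BJ)/def2-SVP in the gas phase and a barrier is counted from the minimum at the reactant end of the path, unless something else is named. The step as a whole comes with a reaction energy of -1.7 kcal/mol at ωB97M-V/def2-TZVP//B3LYP-D3(BJ)/def2-SVP in the gas phase, in electronic energy, between the minima at the two ends of the path. How high is the climb on the way? The calculation gives a 23.8 kcal/mol barrier at ωB97M-V/def2-TZVP//B3LYP-D3(BJ)/def2-SVP in the gas phase, in electronic energy, above the minimum at the reactant end of the path. The blind forecast of 22.0 kcal/mol for the barrier in electronic energy above the minimum at the reactant end of the path at ωB97M-V/def2-TZVP//B3LYP-D3(BJ)/def2-SVP in the gas phase turned out 1.8 kcal/mol too low, which counts as a hit.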